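At the reactant end of the path, before any bond has started to change, the atoms stand as drawn on the left of this scheme: `CC(=O)[N-:8][N+:7](C)=[CH2:2].C[CH:3]=[CH2:1]>>CC(=O)[N:8]1[N:7](C)[CH2:2][CH2:1][C@H:3]1C`. As drawn, from left to right, this step is a 1,3-dipolar cycloaddition of an azomethine imine to an alkene. The first species, `CC(=O)[N-:8][N+:7](C)=[CH2:2]`, is an open chain of three reacting atoms: C2, N7 and N8. C2 is a methylene end, carrying two hydrogens and joined by a double bond to N7. N7 bears a formal positive charge and a methyl group. N8, at the other end of the chain, bears a formal negative charge and is joined to the carbonyl carbon of an acetyl group. The molecule as a whole is neutral. The second species, `C[CH:3]=[CH2:1]`, is propene. C1 is its terminal methylene carbon, with two hydrogens and no other group. C3 carries one hydrogen and a methyl group, and C1-C3 is the double bond of the alkene.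

Two bonds form between these species. C2-C1 forms between the methylene end of the chain and the methylene end of the alkene. N8-C3 forms between the acetyl-bearing nitrogen and the methyl-bearing alkene carbon. Each end of the new N8-C3 bond therefore carries a group, the acetyl group on N8 and the methyl group on C3, while both ends of the new C2-C1 bond carry hydrogens alone. C2-N7 drops to a single bond, and C1-C3 drops to a single bond. The two nitrogen atoms are bonded to each other on both sides of the scheme.

The product, `CC(=O)[N:8]1[N:7](C)[CH2:2][CH2:1][C@H:3]1C`, holds a five-membered ring of N8, N7, C2, C1 and C3. Its formal charges are gone. The acetyl group stays on N8 and the methyl group stays on N7, so the two nitrogens keep their groups as ring atoms. C2 and C1 are now ring methylene groups, and C3 is a stereocentre with its hydrogen and its methyl group, next to N8. The saddle point on this path has the exo shape.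

At B3LYP-D3(BJ)/def2-SVP in the gas phase: electronic energies, counted from the complex of the two partners; a bond's progress is the share made of its change in Wiberg bond order between the path's two ends. 7.6 kcal/mol up to the saddle point, -40.6 kcal/mol from end to end of the path. The saddle point has C2-C1 at 2.20 Å (bond order 0.36) and N8-C3 at 2.36 Å (bond order 0.24). The 120 steps of its class, computed alike, have a median of 31% for how far the two forming bonds have come at the saddle point, and eight of ten lie between 27% and 34%; here it is 31% on the mean: this step lies inside that span. Cut in two at their median reaction energy, -37.5 kcal/mol, these steps stand so: the more downhill half has its saddle points at a median of 31%, the other half at 32%: within a point of each other: in this class the two halves do not part; this step is of the more downhill half. Its class beside two others computed alike, in the order of their median reaction energies; each gives that median and the median of how far the bonds have come at the saddle points: this step's own class, 120 steps: -37.5 kcal/mol, 31%; 32 steps of the kind a cycloreversion of a primary ozonide to a carbonyl oxide and a carbonyl compound: -10.1 kcal/mol, 54%; 284 steps of the kind a four-electron ring opening of a 1-azetine: -6.2 kcal/mol, 46%. A next step of this step's class has 4 points to allow for around the class's median: eight of ten or more of its steps keep within that.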